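A: Start with the drawn reactant, `C=C[N:3]([NH2:2])[CH:5](C)[OH:8]`. N3 carries three things: a vinyl group, the amino nitrogen N2, and the carbon C5. C5 in turn holds a methyl group, a hydrogen and the hydroxyl oxygen O8.

B: And the products?

A: Water, `[OH2:8]`, and a charge-separated fragment, `[H]/[N:2]=[N+:3](\C=C)[CH-:5]C`, drawn with a nitrogen-nitrogen double bond, a plus on N3 and a minus on C5. C5-O8 breaks, N2-H2 breaks, and O8-H2 forms.

B: What would one say from the structures alone, with no numbers at hand?

A: A forecaster reasoned that the lone pair on N3 would push the hydroxyl group out. It reasoned that the oxygen should take on anionic character and only then be basic enough to pull H2 off N2. The carbon-oxygen cleavage was therefore expected to run ahead of the making of the oxygen-hydrogen bond, and the path was expected to run in two stages.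

B: And the position of the saddle point?

A: The forecaster judged that a charge-separated product plus free water should be costly without a solvent, so the transition state should be late. The forecaster thought the vinyl group would do little to spread the positive charge, and it guessed a high barrier on those grounds.

B: Then walk the path. Conventions before anything else.

A: Two of them. On energies, energies are given in electronic energy at B3LYP-D3(BJ)/def2-SVP in the gas phase, unless something else is named, and a barrier is counted from the minimum at the reactant end of the path. On the electronic measures, the bond orders are of Wiberg's kind, in the IAO basis and the charges are IAO charges.

B: Where do the three bonds stand near the start of the stretch?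

A: Look at the distance from O8 to H2 and at the length of the bond from C5 to O8: 3% into the stretch of the path in which the bonds change, the electronic energy at B3LYP-D3(BJ)/def2-SVP in the gas phase stands at 12.4 kcal/mol above the minimum at the reactant end of the path; O8-H2 is 2.03 Å long (bond order 0.03), C5-O8 is 1.56 Å long (0.87), N2-H2 is 1.02 Å long (0.88).

B: Next I want to see H2 between its two partners, close to the top.

A: For that, take a point just past the summit: 75% into that stretch the energy stands at 49.3 kcal/mol; O8-H2 is 1.12 Å long (bond order 0.56), C5-O8 is 2.19 Å long (0.20), N2-H2 is 1.40 Å long (0.35).

B: Where exactly is the summit?

A: By the computed path, the transition state lies at 71% of the stretch of the path in which the bonds change. About its character: the blind forecast that the transition state would be late does not hold: judged by how far the bond changes have come, the transition state is central.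

B: H2 sits between N2 and O8 there. How do its two bonds compare?

A: At the transition state, O8-H2 and N2-H2 are about equally far along.

B: Does the path show separate phases?

A: The blind forecast that the path would run in two stages does not hold: the path has a single stage.

B: And the sequence of the carbon-oxygen cleavage and the oxygen-hydrogen bond making?

A: On the sequence, the forecast that C5-O8 would change before O8-H2 along the path has the bond orders leaning in its favour: they put C5-O8 ahead, though the lead is not large enough on every measure for a firm call.

B: How high is the top?

A: The path's own summit corresponds to a barrier of 51.0 kcal/mol in electronic energy above the minimum at the reactant end of the path at B3LYP-D3(BJ)/def2-SVP in the gas phase. A single-point refinement on the same geometries yields a barrier of 54.3 kcal/mol in electronic energy above the minimum at the reactant end of the path at ωB97M-V/def2-TZVP//B3LYP-D3(BJ)/def2-SVP in the gas phase.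

B: Set against the estimate made from the structures?

A: Concerning the height, the blind forecast of 39.0 kcal/mol for the barrier in electronic energy above the minimum at the reactant end of the path at B3LYP-D3(BJ)/def2-SVP in the gas phase lies 12.0 kcal/mol under the calculated value.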